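Which bonds change in each of the two reactions below, and what does the calculation find for the climb that each one makes?

The starting structures are `OC1[CH:11]([CH:7]=[CH2:2])[CH:8]1[NH2:4]` for the first reaction and `N[CH:13]([C-:9]=[NH2+:12])[C:14](=O)O` for the second reaction. The structure of the first reaction is built on a three-membered ring of carbon atoms, and each ring carbon bears one hydrogen and one substituent. The unlabelled ring carbon carries a hydroxyl group, C8 carries an amino group, and C11 carries a vinyl group. That vinyl group consists of C7, bonded to the ring, and C2, its methylene end, with a double bond between the two. The amino group is N4 with two hydrogens, and one of these two is the named H4. C8 and C11 are neighbours in the ring, and the amino group and the vinyl group stand on these adjacent carbons. Walking along the bonds from H4 through N4, C8, C11 and C7 reaches C2 in five bonds.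

The structure of the second reaction has no ring at all: it is an open chain of three carbons, plus the nitrogens and oxygens on them. C13 stands in the middle of that chain and bears one hydrogen and an unlabelled amino group. C14, at one end, is the carbon of a carboxylic acid group, with one carbonyl oxygen and one hydroxyl oxygen. C9, at the other end, bears no hydrogen; it carries a formal negative charge and is double-bonded to N12. N12 carries two hydrogens and a formal positive charge, and the two charges cancel over the molecule.

The first reaction ends at `[H]/[N:4]=[CH:8]/C(O)/[CH:11]=[CH:7]\[CH3:2]`, an open chain in which the ring is gone. One bond forms and two break. The hydrogen H4 leaves N4 and ends on C2: N4-H4 breaks and C2-H4 forms. C8-C11 breaks, which opens the three-membered ring between the two carbons that bore the amino and vinyl groups. Three further bonds change their order. C8-N4 rises to a double bond, C11-C7 rises to a double bond, and C2-C7 drops to a single bond. The double bond that stood between C7 and C2 at the start stands between C11 and C7 at the end, one position along the chain. C2, a methylene end at the start, ends as a methyl group. N4 keeps one hydrogen and is now the nitrogen of an imine with C8. The hydroxyl-bearing carbon keeps both of its carbon neighbours and now stands in the chain between C8 and C11. At the transition state the reacting atoms form a ring of six atoms: H4, N4, C8, C11, C7 and C2. The hydroxyl-bearing carbon is outside that ring.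

The second reaction ends at `N/[CH:13]=[C:9](/[C:14](=O)O)[NH2:12]`, again an open molecule, now formally neutral at every atom. One bond forms and one breaks. C14-C13 breaks and C14-C9 forms, which carries the whole carboxylic acid group from C13 to the neighbouring C9. Two further bonds change their order: N12-C9 drops to a single bond and C13-C9 rises to a double bond. N12 is now a neutral amino group on C9. C13 keeps its hydrogen and its unlabelled amino group, and it now bears a double bond to C9. The product is an alkene with one amino group on each of its two carbons and the acid group on C9. Three of the four named atoms form a ring at the transition state, and a bond that changes lies outside it. The ring holds C14, C13 and C9, and the bond outside it is N12-C9.

Both reactions turn one molecule into one isomer of it, with nothing added and nothing lost. Both reactants hold seven atoms other than hydrogen, and both hold nitrogen and oxygen. Each reaction breaks exactly one carbon-carbon bond. The first reactant has five carbons, one nitrogen and one oxygen; the second reactant has three carbons, two nitrogens and two oxygens. The first reactant has a ring and no formal charges, while the second reactant has formal charges and no ring. The first reaction gains a carbon-nitrogen double bond at the end, and the second reaction gives one up. Six bonds change in the first reaction and four in the second reaction. In the first reaction the part that changes place is one hydrogen, and in the second reaction it is a carboxylic acid group, which goes to the next carbon. Side by side, in the first reaction a hydrogen is among the atoms whose bonds form or break, in the second reaction none is; both start from one molecule and end as one; the two are paired because their electronic barriers lie within 5.0 kcal/mol, their heavy atoms within three, they share no molecule and are not of one class.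

The level is ωB97M-V/def2-TZVP on geometries from B3LYP-D3(BJ)/def2-SVP in the gas phase throughout; each barrier is counted from the minimum at the reactant end of the path. A frequency calculation at B3LYP-D3(BJ)/def2-SVP gives the zero-point and thermal terms; the temperature is 298.15 K. For the first reaction, in kcal/mol: 26.5 in electronic energy, 23.1 with zero-point energy, 22.6 as an enthalpy, 24.6 as a free energy (harmonic, 1 atm), 24.0 as a free energy (low modes after Grimme, 1 M). The second reaction's barrier in kcal/mol: electronic energy 24.7; with zero-point energy 23.1; enthalpy 23.0; free energy (harmonic, 1 atm) 23.7; free energy (low modes after Grimme, 1 M) 23.4.

Each of the two drawings has one structure on its left and one on its right. A move of the standard state from 1 atm to 1 M changes neither free-energy barrier: one species goes in and one saddle point comes out in each reaction. Apart from the standard state, the last step moves the first reaction's barrier by about -0.6 and the second's by about -0.2 kcal/mol: the low modes' treatment after Grimme.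

The first reaction's barrier is the higher by 1.8 kcal/mol in electronic energy; in free energy (low modes after Grimme, 1 M) no more than 1.0 kcal/mol lies between the two. Zero-point energy changes the first reaction's barrier less the second's by -1.8, the step to enthalpy by -0.4, the step to free energy by +1.3 and the last step by -0.3 kcal/mol: -1.2 kcal/mol in all, from +1.8 kcal/mol in electronic energy to +0.6 kcal/mol in free energy (low modes after Grimme, 1 M); a plus raises the first reaction's barrier against the second's. Of the four steps zero-point energy moves the gap most; among pairs of this kind (a hydrogen at the changing bonds in one reaction alone; both from one molecule to one) drawn as this one is, computed alike, in which one step leads at all, it is that step in 74 of every 100; zero-point energy and the step to free energy pull against each other. Zero-point energy shifts the first reaction's barrier by -3.4 and the second reaction's by -1.6 kcal/mol; 1.8 kcal/mol lies between the two steps, and the lower one is the first reaction's.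

N4-H4 is one of the two bonds from N4 to hydrogen in the amino group on C8, on the three-membered ring as drawn. The first reaction has nine modes above 2,500 cm-1 in the reactant and eight at the saddle point; the second has six and six; in both the first count equals the number of bonds to hydrogen atoms; the first reaction has one such mode fewer at its saddle point and one bond to hydrogen that breaks, N4-H4; the second reaction has none fewer and none that breaks. For the ring opening and the acid shift in turn, the first reaction's zero-point step has -5.0 from the modes above 2,500 cm-1 and +1.6 kcal/mol from all other modes together, the second's +0.7 and -2.3 kcal/mol: the part of the modes above 2,500 cm-1 is the lower in the first reaction, by 5.7 kcal/mol. The ring opening is the one of this pair that carries a hydrogen across, and as in 79 of 100 pairs of this kind, the reaction with a hydrogen among the atoms whose bonds form or break has the lower zero-point step; this share is counted over all pairs of the kind, and asks only which zero-point step is the lower. Stretches of bonds to hydrogen make up the modes above 2,500 cm-1; the first reaction's saddle point has one such stretch fewer than the reactant, that of the bond to hydrogen that breaks, and that stretch's zero-point energy comes off the barrier; of the 5.7 kcal/mol that the modes above 2,500 cm-1 put between the two zero-point steps, all other modes together take back 3.9 kcal/mol.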